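In `CC(C)Oc1cnc[c:9]([N:4]=[N+:5]=[N-:1])[n:8]1>>CC(C)Oc1cnc[c:9]2[n:4][n:5][n:1][n:8]12`, the drawing marks no bond as broken, and the one bond that has to be made is N8-N1. The step drawn here, read from left to right, is an azide-tetrazole ring closure. The reactant is a pyrazine ring with a substituent on each carbon next to the ring nitrogen N8: the azide group on C9 and an isopropoxy group on the other neighbour of N8. The azide is a chain of three nitrogens joined to C9 through N4, with the formal positive charge on the middle atom N5 and the formal negative charge on the end atom N1. In the product, the new bond N8-N1 closes a five-membered ring of C9, N4, N5, N1 and N8, which shares C9 and N8 with the six-membered ring; N8 now bears three ring bonds, and the drawn formal charges are gone. C9-N4 gains double-bond character, and N5-N1, drawn double in the azide, is now a bond of the new ring. Geometries from B3LYP-D3(BJ)/def2-SVP; on them electronic energies in the gas phase, barriers from the reactant at its lowest located minimum. Between M06-2X/def2-TZVP and ωB97M-V/def2-TZVP this step's barrier moves by -3.1 kcal/mol: from 26.4 kcal/mol to 23.3 kcal/mol. In its class 430 steps are computed alike, median move -3.4 kcal/mol; eight of ten of those steps lie between -3.6 kcal/mol and -2.9 kcal/mol: this step lies inside that span. For a next step computed alike, put the ωB97M-V/def2-TZVP barrier at the M06-2X/def2-TZVP barrier plus the class's median, allowance 0.5 kcal/mol: eight of ten or more of the steps counted came within the allowance. This step's own barriers, 26.4 kcal/mol at M06-2X/def2-TZVP and 23.3 kcal/mol at ωB97M-V/def2-TZVP, differ by 3.1 kcal/mol; adding the median gives 23.0 kcal/mol and leaves 0.3 kcal/mol: within the allowance. This step belongs to the 430 steps counted.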